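The question is which bonds have to be made and broken in `COc1ccc([C:8](=O)[O:5]/[CH:6]=[N:7]/C)cc1>>COc1ccc([C:8](=O)[N:7](C)[CH:6]=[O:5])cc1`, and what stands at the reacting atoms on each side. The step drawn here, read from left to right, is a Mumm rearrangement. N7-C8 has to be made and O5-C8 has to be broken. The reactant carries a para-methoxyphenyl ring, and the ring carbon para to the methoxy group bears the carbonyl carbon C8. Besides the ring, C8 holds its carbonyl oxygen and a single bond to O5. O5 is joined by a single bond to C6, a carbon with one hydrogen, and C6 is double-bonded to N7, which bears a methyl group. O5 and N7 are both bonded to C6 in the reactant, and the acyl carbon C8 passes from O5 to N7. The product is an imide: N7 carries three carbon substituents, namely the methyl group, the benzoyl carbon C8 and the formyl carbon C6. In the product C6 holds one hydrogen and has O5 as its carbonyl oxygen. C6-O5 rises to a double bond and C6-N7 drops to a single bond. Both levels are run on one set of geometries, from B3LYP-D3(BJ)/def2-SVP; a reaction energy is the difference between the reactant and the product, each at its lowest located minimum; the energies are electronic, in the gas phase. For this step the calculation gives a reaction energy of -19.4 kcal/mol at B3LYP-D3(BJ)/def2-SVP and of -18.5 kcal/mol at B3LYP-D3(BJ)/def2-TZVP: a shift of +0.9 kcal/mol. In this class, with 147 steps counted, the shift has its median at +2.1 kcal/mol; +1.2 kcal/mol to +2.8 kcal/mol holds eight of ten; this step, one of those counted, lies under that span. On a further step of the class, the estimate of the reaction energy at B3LYP-D3(BJ)/def2-TZVP is the value at B3LYP-D3(BJ)/def2-SVP plus 2.1 kcal/mol, with a margin of 0.9 kcal/mol, that span's farthest reach from its median; the margin is on the shift between the two levels alone, not on how accurate either level is. Worked on this step, -19.4 kcal/mol plus 2.1 kcal/mol makes -17.3 kcal/mol; at B3LYP-D3(BJ)/def2-TZVP the calculation gives -18.5 kcal/mol; 1.2 kcal/mol apart, outside the margin.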